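What is the barrier of the step `C[C:7]1=[C:4]([C:5](=O)[OH:6])C1>>C[C:7]12C[C:4]1([OH:6])[C:5]2=O` in two kinds of calculation, where does this step stand among its class, and what allowance carries over to a next step of that class? A methyl group sits on C7 and a carboxylic acid group on C4, with C5 as the acid carbon and O6 as its hydroxyl oxygen; C7 and C4 are the two ends of the double bond of a cyclopropene, whose third ring member is a methylene group. The steps classed with this one are steps that start from one molecule, taken from a public data set and computed anew; they share one pattern of bonds with it: a carbon-carbon bond forms, a carbon-oxygen bond forms, a carbon-oxygen bond breaks and a carbon-carbon double bond becomes a single bond. Of a structure only the changing bonds, and which of them have an atom in common, decide on membership; 10 non-hydrogen atoms is the largest member's size. On the acid group, C5-O6 breaks. O6 ends up on the neighbouring ring carbon, where C4-O6 forms. C5 becomes bonded to the far end of the double bond, where C5-C7 forms, and C4-C7 drops to a single bond. C4, O6, C5 and C7 are the reacting atoms, and at the saddle point they form a ring of four atoms. The product `C[C:7]12C[C:4]1([OH:6])[C:5]2=O` is a bicyclic ketone: C4, C5 and C7 make a new three-membered ring, fused to the original ring along C4-C7. C5 is now the ketone carbon, C4 bears the hydroxyl group, and C7 bears C5 beside its methyl group. Electronic energies in the gas phase, barriers from the minimum at the reactant end of the path; both levels on geometries from B3LYP-D3(BJ)/def2-SVP. This step's barrier reads 81.3 kcal/mol at B3LYP-D3(BJ)/def2-SVP and 83.9 kcal/mol at ωB97M-V/def2-TZVP, a move by +2.6 kcal/mol. Among the 125 steps of its class computed alike the median move is +0.1 kcal/mol; between -1.9 kcal/mol and +3.1 kcal/mol lie eight of ten: this step lies inside that span. In the median the class hardly moves, by +0.1 kcal/mol: what matters is the allowance; what carries over to a next step computed alike is the barrier at B3LYP-D3(BJ)/def2-SVP plus the class's median, with an allowance of 3.0 kcal/mol, as an estimate of the barrier at ωB97M-V/def2-TZVP: the sum lay that near in eight of ten or more of the steps counted. This step's own two misses: 2.6 kcal/mol with nothing added, 2.5 kcal/mol with the median added (81.4 kcal/mol against 83.9 kcal/mol); the second is within the allowance. This step belongs to the 125 steps counted.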